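We write `N#Cc1cccc([C:4]([CH2:9][CH2:3][CH:5]=[CH2:6])=[CH2:7])c1>>N#Cc1cccc([C:4](=[CH2:9])[CH2:7][CH2:6][CH:5]=[CH2:3])c1` on the board and read off what has to be made and broken: C6-C7 forms and C3-C9 breaks. Let us walk along the reactant. C4 carries the benzene ring with its cyano group, and C4 is doubly bonded to C7 on one side and singly bonded to C9 on the other. From C9 the chain runs to C3, then to C5, and C5 is doubly bonded to C6. So the atoms we care about are C7, C4, C9, C3, C5 and C6, a chain of six carbons with a double bond at each end. The benzene ring and the cyano group take no part in the bond changes as drawn.

With C6-C7 closed and C3-C9 lost, the double bonds have to be redrawn. C9-C4 rises to a double bond and C5-C3 rises to a double bond, while C6-C5 drops to a single bond and C4-C7 drops to a single bond. As drawn, from left to right, this step is a Cope rearrangement. The molecules on the two sides of this step are the same, though atoms have changed places: the step is degenerate.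

We locate the saddle point and the minima on both sides at B3LYP-D3(BJ)/def2-SVP in the gas phase. At that saddle point the reacting atoms form a ring of six atoms, and its shape is a boat. How high does this saddle point stand above the reactant? And how much does the number differ when we keep these structures and put other levels on them?

For what comes now, energies are given in electronic energy at B3LYP-D3(BJ)/def2-SVP in the gas phase and a barrier is counted from the reactant at its lowest located minimum, unless something else is named. The calculation finds a 37.9 kcal/mol barrier above the reactant at its lowest located minimum, in electronic energy at B3LYP-D3(BJ)/def2-SVP in the gas phase. Between the two sides of the step we have a 0.0 kcal/mol reaction energy between the reactant and the product, each at its lowest located minimum, in electronic energy at B3LYP-D3(BJ)/def2-SVP in the gas phase.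

Now we keep the functional's name and write another basis set beside it: B3LYP-D3(BJ)/6-31G(d), as a single point on the same structures. This gives a 37.5 kcal/mol barrier above the reactant at its lowest located minimum, in electronic energy at B3LYP-D3(BJ)/6-31G(d)//B3LYP-D3(BJ)/def2-SVP in the gas phase. For the two sides we write down a 0.0 kcal/mol reaction energy between the reactant and the product, each at its lowest located minimum, in electronic energy at B3LYP-D3(BJ)/6-31G(d)//B3LYP-D3(BJ)/def2-SVP in the gas phase. With B3LYP-D3(BJ)/def2-SVP as the reference, B3LYP-D3(BJ)/6-31G(d)//B3LYP-D3(BJ)/def2-SVP moves the barrier, counted from the reactant at its lowest located minimum, by no more than 0.4 kcal/mol, in electronic energy in the gas phase: the two values count as about the same.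

The next name on the board is B3LYP/6-31G(d), with the same basis set and the dispersion term struck out of the name. What stands there for the saddle point? We have a 40.2 kcal/mol barrier above the reactant at its lowest located minimum, in electronic energy at B3LYP/6-31G(d)//B3LYP-D3(BJ)/def2-SVP in the gas phase. The two sides come with a 0.0 kcal/mol reaction energy between the reactant and the product, each at its lowest located minimum, in electronic energy at B3LYP/6-31G(d)//B3LYP-D3(BJ)/def2-SVP in the gas phase. With B3LYP-D3(BJ)/def2-SVP as the reference, B3LYP/6-31G(d)//B3LYP-D3(BJ)/def2-SVP gives a barrier, counted from the reactant at its lowest located minimum, that is 2.3 kcal/mol higher, in electronic energy in the gas phase.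

The remaining name brings another functional and another basis set: ωB97X-D/6-311+G(d,p). What does the saddle point read there? The same structures carry a 44.6 kcal/mol barrier above the reactant at its lowest located minimum, in electronic energy at ωB97X-D/6-311+G(d,p)//B3LYP-D3(BJ)/def2-SVP in the gas phase. Across the step we find a 0.0 kcal/mol reaction energy between the reactant and the product, each at its lowest located minimum, in electronic energy at ωB97X-D/6-311+G(d,p)//B3LYP-D3(BJ)/def2-SVP in the gas phase. With B3LYP-D3(BJ)/def2-SVP as the reference, ωB97X-D/6-311+G(d,p)//B3LYP-D3(BJ)/def2-SVP gives a barrier, counted from the reactant at its lowest located minimum, that is 6.7 kcal/mol higher, in electronic energy in the gas phase.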